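A pentafluorophenyl ring sits on one alkene carbon and an ether oxygen on the other, and that oxygen carries a propargyl group that ends in a terminal alkyne: `Fc1c(F)c(F)c(/[CH:9]=[CH:2]\[O:8][CH2:3][C:5]#[CH:7])c(F)c1F>>Fc1c(F)c(F)c([C@@H:9]([CH:7]=[C:5]=[CH2:3])[CH:2]=[O:8])c(F)c1F`. The step drawn here, read from left to right, is a propargyl Claisen-type [3,3]-sigmatropic rearrangement to an allene.

What is the molecule on the left? It is an enol ether. C9 bears the pentafluorophenyl ring and one hydrogen, C2 bears O8 and one hydrogen, and a double bond joins C9 to C2. O8 links C2 to the methylene carbon C3. C3 is bonded to C5, the inner carbon of the alkyne, and the terminal alkyne carbon C7 bears one hydrogen.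

What is the molecule on the right? It is an aldehyde and an allene in one structure. C2 is the aldehyde carbon, C5 is the central allene carbon, and C3 is the methylene end of the allene.

Which bonds are new, and which are gone? C9-C7 forms and O8-C3 breaks. The six atoms C9, C2, O8, C3, C5 and C7 make up the ring of the transition state.

What do the drawn bond types do between these atoms? C2-O8 rises to a double bond, and C9-C2 drops to a single bond. C3-C5 rises to a double bond. C5-C7, a triple bond on the left, is a double bond on the right.

What surrounds C9 on the right? Four different groups: a hydrogen, the pentafluorophenyl ring, the aldehyde carbon C2 and the allene carbon C7. C9 is a stereocentre. Both ring positions next to the carbon bonded to C9 bear fluorine.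

The energies are electronic, in the gas phase; each reaction energy is taken between the reactant and the product, each at its lowest located minimum; the geometries come from B3LYP-D3(BJ)/def2-SVP and stay the same at both levels. From B3LYP/def2-SVP to B3LYP-D3(BJ)/def2-SVP this step's reaction energy goes from -19.9 kcal/mol to -21.6 kcal/mol: a shift of -1.7 kcal/mol. For this class (197 counted steps), the shift has a median of -1.7 kcal/mol, eight of ten from -3.2 kcal/mol to -0.1 kcal/mol; among those counted, this step lies inside that span. For a further step in this class, take 1.7 kcal/mol off the value at B3LYP/def2-SVP, and the result estimates its reaction energy at B3LYP-D3(BJ)/def2-SVP, with a margin of 1.6 kcal/mol, that span's farthest reach from its median; the margin tells how well the one level can stand in for the other in this class, not how accurate either is. Worked on this step, -19.9 kcal/mol less 1.7 kcal/mol makes -21.6 kcal/mol: the value at B3LYP-D3(BJ)/def2-SVP, to the tenth.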